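The question is how far along its path the saddle point of this step lies, and where that stands among the steps of its class.

In the reactant `CN(C)[C@H]1[C@H](C=O)[C@@H:4]2[N:9]=[N:8][C@@:2]1(C)[N:6]=[N:1]2`, C2 carries a methyl group and C4 carries one hydrogen. The ring carbon next to C2 bears a dimethylamino group and one hydrogen. The ring carbon next to C4 bears a formyl group and one hydrogen, and these two carbons are bonded to each other. The other neighbours of C2 and C4 are nitrogens: N8 and N6 on C2, N9 and N1 on C4. None of these four labelled nitrogens bears a hydrogen or a group.

The reaction as drawn is `CN(C)[C@H]1[C@H](C=O)[C@@H:4]2[N:9]=[N:8][C@@:2]1(C)[N:6]=[N:1]2>>CN(C)[C@H]1[C@H](C=O)[CH:4]=[N:9][N:8]=[C:2]1C.[N:1]#[N:6]`. Its products are the ring compound `CC1=NN=C[C@@H](C=O)[C@@H]1N(C)C` and dinitrogen, `N#N`. The step drawn here, read from left to right, is a retro-Diels-Alder loss of dinitrogen from the bicyclic adduct of an azine and an alkene.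

C2 and C4 are the bridgeheads of the reactant. Three bridges of two atoms each join them: N8 with N9, N6 with N1, and the pair of carbons that bear the dimethylamino and formyl groups. Any two of these bridges, with the bridgeheads, make a ring of six atoms, and the reactant holds three such rings. N9-N8 and N6-N1 are both drawn as double bonds.

Two bonds break in this step: C2-N6 and N1-C4. Both belong to the same bridge, whose two nitrogens leave as dinitrogen, and N6-N1 rises to a triple bond. The two breaking bonds stand in different settings as drawn: C2-N6 starts from a carbon bearing a methyl group, and N1-C4 from a carbon bearing a hydrogen.

In the ring that stays, C2-N8 rises to a double bond, C4-N9 rises to a double bond, and N9-N8 drops to a single bond. That ring holds six atoms, four carbons and two nitrogens: C2, N8, N9, C4 and the two carbons of the remaining carbon bridge. C2 keeps its methyl group and C4 keeps its hydrogen. The dimethylamino group now stands next to a carbon doubly bonded to nitrogen, and the formyl group does as well. Both groups are drawn alike on the two sides of the reaction.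

Counted from the minimum at the reactant end of the path, the energies are electronic, at B3LYP-D3(BJ)/def2-SVP in the gas phase; how far a bond has come is measured by the share made of its change in Wiberg bond order from end to end of the path. This step's barrier is 10.9 kcal/mol and its reaction energy -32.2 kcal/mol. At the saddle point C2-N6 measures 1.84 Å (bond order 0.54) and N1-C4 measures 1.81 Å (bond order 0.57). 44%: so far, on the mean, the two breaking bonds have come at the saddle point; over 376 steps of the class, computed alike, the median is 39%, and the middle eight tenths run from 36% to 42%: this step lies over the upper end of that span. These steps split at their median reaction energy, -35.3 kcal/mol: the more downhill half has its saddle points at a median of 38%, the other half at 39%: within a point of each other: in this class the two halves do not part; this step is of the less downhill half. Its class beside two others computed alike, in the order of their median reaction energies; each gives that median and the median of how far the bonds have come at the saddle points: this step's own class, 376 steps: -35.3 kcal/mol, 39%; 106 steps of the kind a Wolff rearrangement: -23.2 kcal/mol, 40%; 47 steps of the kind an addition of a carboxylic acid to a carbodiimide over a ring of six, giving the O-acylisourea: -5.9 kcal/mol, 48%. Eight of ten or more of the steps of this step's class keep within 3 points of its median; allow for as much on a next step of the class. At the more reliable ωB97M-V/def2-TZVP the median reaction energy for the Wolff rearrangement would be about -33 kcal/mol in place of -23.2 kcal/mol.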